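`Br[C:2]#[N+:5][O-:8].O=C1CC[CH:3]=[C:7]1Br>>O=C1CC[C@H:3]2[O:8][N:5]=[C:2](Br)[C@@:7]12Br`

`Br[C:2]#[N+:5][O-:8].C[C:7]1=[CH:3]CCC1=O>>C[C@@:7]12C(=O)CC[C@@H:3]1[O:8][N:5]=[C:2]2Br`

One class holds both reactions shown: taken from left to right as drawn, either one is a 1,3-dipolar cycloaddition of a nitrile oxide to an alkene.

Same in both members: the left-hand side holds the nitrile oxide, with a bromine on C2, C2 triple-bonded to N5, and N5 bonded to O8; N5 carries the formal plus charge and O8 the formal minus. Its partner on that side is a five-membered carbon ring with a ketone, and the ring's double bond joins C3 to C7. The right-hand side of each reaction is one molecule with two rings. Two bonds are new there: C2-C7 forms and O8-C3 forms. They close a second five-membered ring of C2, N5, O8, C3 and C7, fused to the carbon ring along C3-C7. C7-C3 drops to a single bond. C2-N5 drops to a double bond, and the formal charges on N5 and O8 are gone. No bond is cut outright. The one changed group is the substituent on C7: a bromine in the bromo member, a methyl group in the methyl member. On the left-hand side it sits on C7, itself an atom whose bonds change, next to the ketone carbon. On the right-hand side it is on C7 still, now a carbon shared by both rings and bonded to C2 and C3.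

Two reaction energies within 1.0 kcal/mol of each other are too close to call; otherwise the more negative one is named as the lower; right-hand side less left-hand side, taken between the separate, relaxed molecules of the two sides: that is either member's reaction energy; the four reaction energies are electronic energies, computed for the gas phase; reactants and products keep the structures optimised at B3LYP-D3(BJ)/def2-SVP, at whichever level their energy is computed.

For the reaction energy at M06-2X/def2-TZVP the calculation returns -46.3 kcal/mol for the bromo member and -48.2 kcal/mol for the methyl member; the methyl member's reaction energy is the lower of the two, by 1.9 kcal/mol.

At ωB97M-V/def2-TZVP the bromo member shows a reaction energy of -51.0 kcal/mol, the methyl member one of -52.5 kcal/mol: the methyl member is lower in reaction energy by 1.5 kcal/mol.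

Subtracting the bromo member's reaction energy from the methyl member's gives the energy of a formal exchange: the methyl member's reaction forwards, the bromo member's backwards.

Putting ωB97M-V/def2-TZVP in place of M06-2X/def2-TZVP shifts the bromo member's reaction energy by -4.7 kcal/mol and the methyl member's by -4.3 kcal/mol; the difference was -1.9 kcal/mol and becomes -1.5 kcal/mol: a change of 0.4 kcal/mol.

For 865 pairs from 961 reactions of the class, signs aside, the median is 4.3 kcal/mol for a reaction energy's shift and 0.3 kcal/mol for a difference's change, and 0.7 kcal/mol bounds the change in eight pairs out of ten; for the 595 pairs that can be ranked at M06-2X/def2-TZVP, the ranking at ωB97M-V/def2-TZVP is the same in 561, reversed in none and too close to call in 34; that count includes this pair.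

If the pair is a new one of this class, estimate the difference at ωB97M-V/def2-TZVP by the one at M06-2X/def2-TZVP; eight times out of ten the two lie within 0.7 kcal/mol; of the 595 ranked pairs the ranking survives in 561; one reaction energy alone shifts by 4.3 kcal/mol in the median, at least double the 0.3 kcal/mol of a difference; agreement between the two settings is counted; the accuracy of either level is a separate matter.

Carried over unchanged, this pair's difference would be off by 0.4 kcal/mol, within the 0.7 kcal/mol allowed; and the methyl member keeps the lower reaction energy from M06-2X/def2-TZVP to ωB97M-V/def2-TZVP.

How often such an estimate holds was counted on some computed cases of the class; for further cases it may hold less often.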